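`C[C:1]1(C)[O:6][CH:4]=[C:8]1C(=O)C(F)(F)F>>C[C:1](C)=[C:8](C(=O)C(F)(F)F)[CH:4]=[O:6]`

`C[C:1]1(C)[O:6][CH:4]=[C:8]1c1cccc([N+](=O)[O-])c1>>C[C:1](C)=[C:8](c1cccc([N+](=O)[O-])c1)[CH:4]=[O:6]`

The two reactions shown share their class: either one, taken from left to right as drawn, is a four-electron ring opening of a 2H-oxete.

Same in both: the left-hand side is one molecule with a four-membered ring of C1, O6, C4 and C8, two methyl groups on C1 and one hydrogen on C4. In that ring, C1 is bonded to O6 and C8, O6 to C4, and C4 to C8 by a double bond. The right-hand side is again one molecule, with the four-membered ring gone. O6-C1 breaks, and no bond appears between atoms that were unbonded on the left. O6-C4 rises to a double bond, C8-C1 rises to a double bond, and C4-C8 drops to a single bond. That makes C4 and O6 a formyl group on C8, and C8 now carries a double bond to C1, which holds the two methyl groups.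

One group differs between the two reactions, the one on C8. On both sides it stands directly on C8, an atom whose bonds change. In the trifluoroacetyl member, the carbonyl carbon of that group is the atom bonded to C8, and the trifluoromethyl group's carbon lies two bonds away from C8. In the 3-nitrophenyl member, a benzene ring carbon is bonded to C8, and the nitro group stands meta to that carbon.

One definition serves both members: right-hand side less left-hand side, taken between the reactant and the product, each at its lowest located minimum; reactants and products keep the structures optimised at B3LYP-D3(BJ)/def2-SVP, where their harmonic frequencies are computed as well; which member has the lower, that is the more negative, reaction energy is said only for differences above 1.0 kcal/mol; the four reaction energies are computed at B3LYP-D3(BJ)/def2-SVP for the gas phase; a molecule's zero-point-corrected energy takes in, beside the electronic energy, the energy that its harmonic vibrations keep at absolute zero.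

Taken in electronic energy, the reaction energy is -13.3 kcal/mol in the trifluoroacetyl member's case and -18.2 kcal/mol in the 3-nitrophenyl member's: the 3-nitrophenyl member is lower in reaction energy by 4.9 kcal/mol.

The reaction energies in the zero-point-corrected energy are -14.2 kcal/mol (the trifluoroacetyl member) and -19.1 kcal/mol (the 3-nitrophenyl member): a difference of 4.9 kcal/mol, and the 3-nitrophenyl member lies lower.

The 3-nitrophenyl member's reaction energy less the trifluoroacetyl member's equals the energy of an exchange on paper, in which the 3-nitrophenyl member's reaction runs forwards and the trifluoroacetyl member's backwards.

From electronic energy to the zero-point-corrected energy, -0.9 kcal/mol is the shift of the trifluoroacetyl member's reaction energy and -0.9 kcal/mol that of the 3-nitrophenyl member's: the difference stays at -4.9 kcal/mol, the same to the tenth.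

Within the class (367 counted pairs from 263 reactions), the median shift of a reaction energy is 0.5 kcal/mol in size, the median change of a difference 0.1 kcal/mol; eight in ten differences change by 0.3 kcal/mol or less; a lower member is named in electronic energy in 302 pairs; in the zero-point-corrected energy that member stays lower in 297, gives way in none, and the call is too close in 5; the pairs counted for the class include this pair.

On a further pair from this class, take the difference as it stands in electronic energy and use that value in the zero-point-corrected energy: eight pairs out of ten stay within 0.3 kcal/mol; in 297 of the 302 ranked pairs the lower member stays the same; single reaction energies are shifted at least twice as much, 0.5 kcal/mol against 0.1 kcal/mol in the median; the 0.3 kcal/mol reflects how the differences scatter, not how accurate the harmonic treatment is.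

The rule holds exactly here: the difference is the same to the tenth at both settings; the 3-nitrophenyl member stays the lower member, in electronic energy and in the zero-point-corrected energy.

How often such an estimate holds was counted on some computed cases of the class; for further cases it may hold less often.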